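The tert-butyl member: `O=C1CC[N+:1](=[CH2:5])[N-:7]1.CC(C)(C)[C:9]#[CH:4]>>CC(C)(C)[C:9]1=[CH:4][N:7]2C(=O)CC[N:1]2[CH2:5]1`

The 4-(trifluoromethyl)phenyl member: `O=C1CC[N+:1](=[CH2:5])[N-:7]1.FC(F)(F)c1ccc([C:9]#[CH:4])cc1>>O=C1CC[N:1]2[CH2:5][C:9](c3ccc(C(F)(F)F)cc3)=[CH:4][N:7]12`

Read from left to right, both reactions drawn here are of one class: each is a 1,3-dipolar cycloaddition of an azomethine imine to an alkyne.

Only one thing changes between the two drawings: the group on C9 of the alkyne. In the tert-butyl member that group is tert-butyl, a carbon carrying three methyl groups. In the 4-(trifluoromethyl)phenyl member it is a benzene ring bonded to C9 through one ring carbon, with a trifluoromethyl group on the opposite ring carbon. The changed group sits directly on C9, an atom that gains a bond, and the trifluoromethyl group lies across the ring from C9. The other alkyne carbon, C4, carries a hydrogen in both members.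

The azomethine imine is the same molecule in both: a five-membered ring made of a carbonyl carbon, two methylene carbons and two nitrogens. One ring nitrogen, N1, has a formal positive charge and a double bond to the outer methylene carbon C5. The other, N7, has a formal negative charge and is bonded to the carbonyl carbon.

In both members two bonds form: C5-C9 and N7-C4. No bond breaks as drawn. C5-N1 drops to a single bond, and C9-C4 goes from a triple bond to a double bond.

Each product is a neutral bicycle of two five-membered rings that share the bond between the two nitrogens. The new ring runs C9, C4, N7, N1, C5.

The kind of energy and the level stay the same throughout: electronic energy, at B3LYP-D3(BJ)/def2-SVP; the geometries come from the gas phase for both media; no lower barrier is named where the two lie within 1.0 kcal/mol; for either member a barrier is the height above the separated molecules.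

For the tert-butyl member the barrier in the gas phase is 7.2 kcal/mol, for the 4-(trifluoromethyl)phenyl member it is 6.0 kcal/mol: the 4-(trifluoromethyl)phenyl member has the lower barrier, by 1.2 kcal/mol.

The tert-butyl member's barrier stands at 12.4 kcal/mol and the 4-(trifluoromethyl)phenyl member's at 11.3 kcal/mol in a conductor-like polarizable continuum model of acetonitrile, a gap of 1.1 kcal/mol with the 4-(trifluoromethyl)phenyl member as the lower.

The barriers move by +5.2 kcal/mol for the tert-butyl member and by +5.3 kcal/mol for the 4-(trifluoromethyl)phenyl member between the gas phase and the conductor-like model of acetonitrile; the 4-(trifluoromethyl)phenyl member's barrier less the tert-butyl member's makes a gap of -1.2 kcal/mol before the change and of -1.1 kcal/mol after, a move of 0.1 kcal/mol.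

Taking the counted pairs of the class together, 150 pairs of 171 reactions, the median size of a barrier's move is 3.3 kcal/mol, that of a gap's move 0.6 kcal/mol; 1.2 kcal/mol or less is the move of eight gaps in ten; taken over the 104 pairs whose gap is called in the gas phase: the same order in the conductor-like model of acetonitrile in 83, the other order in none, too close to call in 21; this pair is one of those counted.

For a further pair of this class, the gap in the conductor-like model of acetonitrile is usually found within 1.2 kcal/mol of the gap in the gas phase; against a gap's 0.6 kcal/mol, a barrier's own median move is 3.3 kcal/mol: twice as much or more; the 1.2 kcal/mol comes from the spread of the gaps' moves and says nothing of the error of the continuum model.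

Here the gap moves by 0.1 kcal/mol, which is within the allowance of 1.2 kcal/mol; and the order stands: the lower barrier is the 4-(trifluoromethyl)phenyl member's in the gas phase and in the conductor-like model of acetonitrile.

How often such an estimate holds was counted on some computed cases of the class; for further cases it may hold less often.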